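`FC(F)(F)[C:3]#[N+:9][O-:5].CC[C:6](C(F)(F)F)=[O:2]`

What does one group on C3 do to the barrier when everything else in the reaction stays as it is?

Take the trifluoromethyl member: `FC(F)(F)[C:3]#[N+:9][O-:5].CC[C:6](C(F)(F)F)=[O:2]>>CC[C@@:6]1(C(F)(F)F)[O:5][N:9]=[C:3](C(F)(F)F)[O:2]1`. Now the methyl member: `C[C:3]#[N+:9][O-:5].CC[C:6](C(F)(F)F)=[O:2]>>CC[C@:6]1(C(F)(F)F)[O:5][N:9]=[C:3](C)[O:2]1`. The ketone partner, `CC[C:6](C(F)(F)F)=[O:2]`, is common to both. Its oxygen O2 bonds to C3, and its carbon C6 bonds to O5. Two bonds form, C3-O2 and O5-C6, and a ring of five atoms closes: C3, O2, C6, O5, N9. O2-C6 drops to a single bond. C3-N9 is drawn triple in the reactant and double in the product.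

The two reactions differ in one place: the group on C3 is trifluoromethyl in one and methyl in the other. C3 is an atom that gains a bond, and the varied group sits directly on it. Three things have to be known. Does the barrier respond to the exchange at all? Does the exchange touch C3-O2, the new bond at that carbon, in a way that it leaves O5-C6 alone? And does the end of the step shift as well?

The barrier comes before anything else, and an energy needs its terms: the level is ωB97M-V/def2-TZVP//B3LYP-D3(BJ)/def2-SVP in the gas phase, the energies are given in electronic energy and a barrier is counted from the separated molecules, unless something else is named. For the exchange itself, going from the trifluoromethyl member to the methyl member lowers the barrier in electronic energy above the separated molecules at ωB97M-V/def2-TZVP//B3LYP-D3(BJ)/def2-SVP in the gas phase by 4.5 kcal/mol, from 12.2 kcal/mol to 7.7 kcal/mol.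

A barrier alone leaves the bonds at the transition state open, and bonds need a yardstick: the bond orders are of Wiberg's kind, in the IAO basis, at B3LYP-D3(BJ)/def2-SVP. Where on the path do the two transition states stand? The transition state is early in both members.

Now C3-O2, the bond at the carbon carrying the group, and then O5-C6: how far has each come in the two members? The two members are about the same in the mean share of their change in bond order that the two forming bonds have made, the share of its change in bond order that C3-O2 has made and the share of its change in bond order that O5-C6 has made, all at the transition state.

Within the trifluoromethyl member, does either bond stand in front of the other? C3-O2 and O5-C6 are about equally far along at the transition state of the trifluoromethyl member.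

How evenly do the two bonds change across the pair? The synchronicity at the transition state of the trifluoromethyl member, 0.97, is larger than that at the transition state of the methyl member, 0.89.

Where does each step end, once the ring is closed? The reaction energy in electronic energy between the separate, relaxed molecules of the two sides at ωB97M-V/def2-TZVP//B3LYP-D3(BJ)/def2-SVP in the gas phase for the trifluoromethyl member, -44.5 kcal/mol, and that for the methyl member, -44.3 kcal/mol, are about the same.

How far does the effect on the barrier hang on the level of theory? A second pair of barriers remains to be set beside the first: the barrier in electronic energy above the separated molecules at B3LYP-D3(BJ)/def2-SVP in the gas phase for the methyl member, 6.1 kcal/mol, is lower than that for the trifluoromethyl member, 9.6 kcal/mol.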